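This case begins with what a forecaster had in hand: the structures, the bonds that change, the level and the medium, with no number of the calculation. The step as drawn is `C[C:12](C)([CH:9]=[CH2:8])[O:11][c:5]1[cH:2][cH:4][cH:10][n:3][c:1]1C(=O)NNC(=O)c1cccc(C(F)(F)F)c1>>C[C:12](C)=[CH:9][CH2:8][C@H:2]1[C:5](=[O:11])[C:1](C(=O)NNC(=O)c2cccc(C(F)(F)F)c2)=[N:3][CH:10]=[CH:4]1`. This is the Claisen rearrangement of an allyl aryl ether.

In the reactant, a pyridine ring carries the ether oxygen O11 on C5 and an acyl hydrazide group on the neighbouring C1. The hydrazide chain ends in a benzene ring with a trifluoromethyl group. O11 joins C5 to C12, which bears two methyl groups and the vinyl group C9-C8. C2 is the ring carbon on the other side of C5 and bears a hydrogen. C8-C2 forms and C12-O11 breaks. In the drawn product, O11 is a carbonyl oxygen on C5, C12 has a double bond to C9 and C8-C9 has become a single bond.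

The forecaster reasoned that the product would give up the aromatic ring and that the step should pay the full price of that loss. The two methyl groups on C12 were expected to stabilise developing positive character at that centre and to weaken the breaking carbon-oxygen bond. The forecaster judged that this should bring the barrier below that of an unsubstituted allyl ether. It reasoned that the electron-poor ring with its acyl hydrazide group would make the oxygen fragment a better leaving partner. C2 was thought to be a less nucleophilic carbon. The tertiary centre was expected to stretch C12-O11 well beyond its normal length. The forecaster pictured a loose transition state with bond breaking running ahead of bond making, so C8-C2 should stay long.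

Behind geometries and energies stands OrbMol v2, a neural network potential. Gas-phase electronic energy is meant, measured from the path's first minimum.

For the step as drawn, the calculation arrives at a barrier that comes to 36.2 kcal/mol; the blind guess of 30.5 kcal/mol for the barrier was 5.7 kcal/mol too low. The step also carries a reaction energy of 15.2 kcal/mol from one end of the path to the other. The barrier belongs to one starting conformer.

The geometry comes next, and with it the bonding. Bond orders are of Wiberg's kind, from GFN2-xTB. For the two bonds that form and break, the calculation finds a C8-C2 bond order of 0.36 at the saddle beside a C12-O11 bond order of 0.20. Around C5 the same structure has an O11-C5 bond order of 1.53, a C5-C2 bond order of 1.16 and a C5-C1 bond order of 1.11. Further round the ring stand a C4-C10 bond order of 1.55, a C10-N3 bond order of 1.30 and an N3-C1 bond order of 1.55. The allyl unit shows a C9-C12 bond order of 1.44 and a C8-C9 bond order of 1.45.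

For the breaking bond, the optimised geometries give C12-O11 at 1.46 Å in the path's first minimum and C12-O11 measuring 2.22 Å in the transition structure. The guess of 2.35 Å for C12-O11 ended up 0.13 Å too long. On the side of bond making, the calculation returns a C8-C2 separation of 1.56 Å at the path's product end. Next to that stands C8-C2 measuring 2.14 Å at the saddle. The guess of 2.50 Å for C8-C2 turned out 0.36 Å too long. The potential approximates ωB97M-V with def2-TZVPD. The energy of the saddle point was lowered by three tenths of a kcal/mol, a shift fitted to DFT on similar steps.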